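Two bonds have to be made in `Clc1ccc([CH:9]=[N+:2]=[N-:5])cc1.C[C:6]#[C:8]Br>>C[C:6]1=[C:8](Br)[N:5]=[N:2][C@H:9]1c1ccc(Cl)cc1`, C9-C6 and N5-C8. Nothing has to be broken outright: no two atoms bonded in the reactants part. As drawn, from left to right, this step is a 1,3-dipolar cycloaddition of a diazo compound to an alkyne.

What does the diazo compound bring to the reaction? It brings a chain of three atoms, C9, N2 and N5, with a double bond between C9 and N2 and another between N2 and N5. As drawn, N2 carries a positive formal charge and the terminal atom N5 a negative one. C9 bears one hydrogen and a phenyl ring, and that ring has a chlorine atom para to C9.

What does the alkyne bring? It brings the triple bond between C6 and C8. C6 bears a methyl group and C8 bears a bromine atom, so the two alkyne carbons are different and the labels decide which end meets which.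

Which ends meet? C9, the carbon end of the diazo chain, is joined to C6, the alkyne carbon with the methyl group. N5, the nitrogen end of the chain, is joined to C8, the alkyne carbon with the bromine atom.

What is new in the product? A five-membered ring of C9, N2, N5, C8 and C6 is new, and the formal charges are gone. C9-N2 drops to a single bond and C6-C8 drops to a double bond, while N2 and N5 are drawn with a double bond on both sides of the arrow. C9 is now a stereocentre, drawn with one configuration, and bears its hydrogen, the chlorophenyl ring, N2 and C6.

Geometries from B3LYP-D3(BJ)/def2-SVP; on them electronic energies in the gas phase, barriers from the separated molecules. The barrier of this step: 19.7 kcal/mol at M06-2X/def2-TZVP; 17.3 kcal/mol at ωB97M-V/def2-TZVP; the move, -2.4 kcal/mol. Of its class 226 steps are computed alike: for them that move has a median of -1.9 kcal/mol, and eight of ten lie between -2.4 kcal/mol and -1.4 kcal/mol: this step lies at the lower edge of that span. Add the class's median to a barrier at M06-2X/def2-TZVP: in eight of ten or more of these steps the sum lay within 0.5 kcal/mol of the barrier at ωB97M-V/def2-TZVP; on a next step of the class allow for as much. This step's own sum, 17.8 kcal/mol, misses its barrier at ωB97M-V/def2-TZVP by 0.5 kcal/mol: within the allowance.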